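`C[C:4](=O)[N:6](O)[CH2:2][NH2:3]`

Look at the ring of four reacting atoms at the saddle point, C2, N3, C4 and N6, and take them from the reaction as drawn: `C[C:4](=O)[N:6](O)[CH2:2][NH2:3]>>O[N:6]=[CH2:2].C[C:4](=O)[NH2:3]`. The steps classed with this one are steps that start from one molecule, taken from a public data set and computed anew; they share one pattern of bonds with it: a carbon-nitrogen bond forms, two carbon-nitrogen bonds break and a carbon-nitrogen single bond becomes a double bond. The class takes in which changing bonds share an atom and leaves out all else in a structure; in size the members go up to 10 non-hydrogen atoms.

What is the starting molecule? It is an amide with a substituted nitrogen. C4 is the carbonyl carbon: it bears a methyl group and a doubly bonded oxygen, and its third bond is to N6. N6 bears a hydroxyl group and the methylene carbon C2, and C2 carries the primary amino group, whose nitrogen is N3. As drawn, N3 and C4 have no bond between them. Which bonds change? C4-N3 forms, N6-C4 breaks and C2-N3 breaks, while C2-N6 rises to a double bond. What comes out? You get two molecules. In one, formaldehyde oxime, the new double bond joins C2, which bears two hydrogens, to N6, which bears the hydroxyl group. In the other, acetamide, the new bond puts N3 on the carbonyl carbon C4, and N3 is now an amide nitrogen with two hydrogens.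

Measured from the minimum at the reactant end of the path, the two barriers share one level, B3LYP-D3(BJ)/def2-SVP in the gas phase, which also gave geometries and harmonic frequencies; in this class one molecule passes through the saddle point. A barrier with zero-point energy is the electronic barrier plus the change in the energy that vibrations retain at absolute zero. In electronic energy the barrier is 56.6 kcal/mol, with zero-point energy 54.2 kcal/mol: this step's correction comes to -2.4 kcal/mol. 156 steps of the class are counted: their median correction is -2.5 kcal/mol, and four of five run from -3.6 kcal/mol to -1.6 kcal/mol; this step's correction lies inside that range. With only the electronic barrier of a further step in hand: take off 2.5 kcal/mol, keep 1.1 kcal/mol as margin; at least four of five counted steps lay inside. Here: 56.6 kcal/mol less 2.5 kcal/mol leaves 54.1 kcal/mol, against 54.2 kcal/mol computed: 0.1 kcal/mol apart, inside the margin.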